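`[CH2:3]=[N+:1]=[N-:2].COC[C:8]#[N:9]`

C3-C8 and N2-N9 are the two bonds that `[CH2:3]=[N+:1]=[N-:2].COC[C:8]#[N:9]>>COC[C:8]1=[N:9][N:2]=[N:1][CH2:3]1` has to make, and no bond has to break outright. As drawn, from left to right, this step is a 1,3-dipolar cycloaddition of a diazo compound to a cyano group.

What does each molecule bring? The diazo compound `[CH2:3]=[N+:1]=[N-:2]` is a chain of three atoms: C3, bearing two hydrogens, is double-bonded to N1, and N1 to the terminal N2, with the positive formal charge on N1 and the negative one on N2. In `COC[C:8]#[N:9]`, C8 is triple-bonded to N9, and C8 carries a methoxymethyl group.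

What happens to the bonds already there? C3-N1 drops to a single bond, and C8-N9 drops from a triple to a double bond.

What is new in the product? The structure `COC[C:8]1=[N:9][N:2]=[N:1][CH2:3]1` has a new five-membered ring without formal charges, and C3 now stands between N1 and C8.

On geometries from B3LYP-D3(BJ)/def2-SVP throughout: electronic energies in the gas phase, with barriers from the separated molecules.

-1.4 kcal/mol: by so much this step's barrier moves from M06-2X/def2-TZVP, 19.4 kcal/mol, to ωB97M-V/def2-TZVP, 18.0 kcal/mol. The class's own record, 57 steps computed alike: a median move of -1.9 kcal/mol, eight of ten from -2.9 kcal/mol to -1.0 kcal/mol: this step lies inside that span. The class's median added to the barrier at M06-2X/def2-TZVP estimates the barrier at ωB97M-V/def2-TZVP for a next step computed alike, 1.0 kcal/mol being the allowance: of the steps counted, eight of ten or more bear that out. This step's own barriers, 19.4 kcal/mol at M06-2X/def2-TZVP and 18.0 kcal/mol at ωB97M-V/def2-TZVP, differ by 1.4 kcal/mol; after the median is added the sum, 17.5 kcal/mol, stands 0.5 kcal/mol away, within the allowance. This step belongs to the 57 steps counted.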